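The forecaster had the structures to look at and was told which bonds change. It saw no number of the calculation, neither an energy nor a length.

The step, as drawn, is `C=C/[C:2](C(N)=O)=[CH:1]\[CH:5]=[CH:8]/[CH3:9]>>C=C[C@H:2](C(N)=O)/[CH:1]=[CH:5]\[CH:8]=[CH2:9]`.

The step drawn here, read from left to right, is a [1,5]-sigmatropic hydrogen shift.

What does the drawing settle? On the left, C9 is the methyl carbon at the end of a conjugated chain. C2 is double-bonded to C1, C1 is singly bonded to C5, C5 is double-bonded to C8, and C8 carries C9. C2 also bears a vinyl group and the carboxamide group. On the right, the former H9 stands on C2, which is now a saturated stereocentre bearing the former H9, the vinyl group, the carboxamide group and C1. H9-C9 breaks and H9-C2 forms. In the same step C1-C2 and C8-C5 drop to single bonds, while C5-C1 and C9-C8 rise to double bonds. The chain ends as a terminal diene.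

How high should the barrier be? The forecaster reasoned that the vinyl and carboxamide groups would lose their conjugation with the diene at C2. It expected a step somewhat uphill for that reason. The forecaster argued that the lost amide conjugation should push the barrier slightly upward. It expected the twisting needed to bring C9 over C2 to add a little as well. The forecaster concluded with a single figure for the barrier.

Where should the hydrogen stand at the saddle point? The forecaster pictured a nearly symmetrical transition state with both partial bonds to H9 stretched. It reasoned that the mild uphill bias would leave H9-C2 slightly shorter than H9-C9. The forecaster judged that difference to be small, and it expected a central transition state.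

Now the climb itself. Energies are given in enthalpy at ωB97M-V/def2-TZVP//B3LYP-D3(BJ)/def2-SVP in the gas phase and a barrier is counted from the reactant at its lowest located minimum, unless something else is named. For the overall step the calculation has a reaction energy that comes to 4.9 kcal/mol between the reactant and the product, each at its lowest located minimum, in enthalpy at ωB97M-V/def2-TZVP//B3LYP-D3(BJ)/def2-SVP in the gas phase. The saddle point comes with a 37.1 kcal/mol barrier above the reactant at its lowest located minimum, in enthalpy at ωB97M-V/def2-TZVP//B3LYP-D3(BJ)/def2-SVP in the gas phase. The blind forecast of 36.0 kcal/mol for the barrier in enthalpy above the reactant at its lowest located minimum at ωB97M-V/def2-TZVP//B3LYP-D3(BJ)/def2-SVP in the gas phase lies 1.1 kcal/mol under the calculated value and counts as a hit.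

What becomes of the bond that H9 leaves? The path starts from H9-C9 at 1.10 Å at the reactant end of the path. The optimised saddle point has H9-C9 at 1.43 Å at the transition state. The forecast of 1.45 Å for H9-C9 is 0.02 Å longer than the calculated value and counts as a hit.

And the bond that H9 reaches? On the receiving side the same structure has H9-C2 at 1.46 Å. The forecast of 1.40 Å for H9-C2 is 0.06 Å shorter than the calculated value and counts as a hit. The path closes with H9-C2 at 1.11 Å at the product end of the path.

How is the electron density shared out along the way? By bond order is meant the Wiberg bond order in the IAO basis, by charge the IAO charge, at B3LYP-D3(BJ)/def2-SVP. The migrating hydrogen has 0.14 e on H9 at the reactant end of the path, then 0.15 e on H9 at the transition state. The carbon it departs from has -0.39 e on C9 at the reactant end of the path, then -0.34 e on C9 at the transition state. The carbon that receives it has -0.05 e on C2 at the reactant end of the path, then -0.12 e on C2 at the transition state.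

What does the path look like between its ends? The path has a single stage, and along the path H9-C9 and H9-C2 change together.

How far has each bond come at the saddle point? The two bonds to the migrating hydrogen show H9-C2 with a bond order of 0.43 at the transition state and H9-C9 with a bond order of 0.46. One pair of chain bonds shows C9-C8 with a bond order of 1.45 and C5-C1 with a bond order of 1.57. The other pair shows C8-C5 with a bond order of 1.35 and C1-C2 with a bond order of 1.23. Measured against the ends of the path, H9-C2 has covered 47% of the way to its product bond order, and H9-C9 has covered 53% of the way to its product bond order. The two forming and breaking bonds have made 50% of their change in bond order on average. The blind forecast that the transition state would be central holds: the saddle point is central.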